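The forecaster thought both partners looked plain. I take that thought to the drawing: `C[N:5]=[N+:9]=[N-:2].Fc1ccc(C[C:8]#[CH:7])cc1>>C[n:5]1[n:9][n:2][cH:7][c:8]1Cc1ccc(F)cc1`. As drawn, from left to right, this step is a 1,3-dipolar cycloaddition of an azide to an alkyne. Partner A is `C[N:5]=[N+:9]=[N-:2]`, which bears N2, N5 and N9, and partner B is `[CH:7]#[C:8]Cc1ccc(F)cc1`, which bears C7 and C8.

I read the atoms now. N5 carries the methyl group. N9 sits in the middle of the chain, and N2 is its free end. C7 is the terminal alkyne carbon with its hydrogen. C8 carries the methylene that leads to the fluorinated ring. Two bonds form: N5-C8 and N2-C7. The product has a five-membered ring, with the methyl group and the benzyl group on neighbouring ring atoms.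

Now the forecast, one step at a time. The forecaster argued that the benzyl group would do little at the reacting carbons. It reasoned that the fluorine on the distant ring would hardly matter. The forecaster assumed that no catalyst and no polar activation would help. It reasoned that both partners would have to bend before their orbitals overlapped well. Partner A should bend at N9, and partner B should bend at C7 and C8. The forecaster inferred its barrier from that bending.

Then the lengths. The forecaster mistook N2 for the more nucleophilic end of the dipole, with the larger orbital coefficient, but in an azide that end is the substituted nitrogen, here N5. From that mistaken premise it reasoned that N2 would attack the open terminal carbon C7. N2-C7 should be the shorter contact. N5-C8 should be the longer one, since overlap should, on the same premise, be poorer at that end and the methyl and benzyl groups should touch.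

Then the look of the saddle point. The forecaster pictured both forming bonds still distant from their final lengths, with the fragments already bent. It concluded that the transition state would sit in the middle of the path.

I turn to the calculation. What follows is electronic energy at ωB97M-V/def2-TZVP on geometries from B3LYP-D3(BJ)/def2-SVP in the gas phase, with each barrier counted from the complex of the two partners, wherever nothing else is named. The saddle point has a single imaginary frequency of 432i cm-1. The path runs in one stage.

How high is the climb? With the saddle point and the minima on both sides kept as optimised at B3LYP-D3(BJ)/def2-SVP, the barrier in electronic energy above the complex of the two partners in the gas phase comes to 19.2 kcal/mol at B3LYP-D3(BJ)/def2-SVP, 18.7 kcal/mol at B3LYP/6-31G(d), 25.0 kcal/mol at M06-2X/6-311+G(d,p), 22.8 kcal/mol at ωB97X-D/def2-SVP and 23.9 kcal/mol at ωB97M-V/def2-TZVP. The blind forecast of 28.0 kcal/mol for the barrier in electronic energy above the complex of the two partners at ωB97M-V/def2-TZVP//B3LYP-D3(BJ)/def2-SVP in the gas phase turned out 4.1 kcal/mol too high.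

I want the far end of the path too. The path closes with a reaction energy of -71.0 kcal/mol in electronic energy between the minima at the two ends of the path at ωB97M-V/def2-TZVP//B3LYP-D3(BJ)/def2-SVP in the gas phase.

What does each partner pay to reach the saddle point? The electronic distortion energy of partner B at B3LYP-D3(BJ)/def2-SVP in the gas phase, 8.2 kcal/mol, is smaller than that of partner A, 18.8 kcal/mol. Against that stands an electronic interaction energy of -15.0 kcal/mol between the two distorted partners at the transition state at B3LYP-D3(BJ)/def2-SVP in the gas phase. I check the orbitals next. Here, the gap from the HOMO of partner A to the LUMO of partner B at B3LYP-D3(BJ)/def2-SVP, 6.4 eV, is larger than the gap from the HOMO of partner B to the LUMO of partner A at B3LYP-D3(BJ)/def2-SVP, 5.9 eV.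

Now the geometry, one bond at a time. The optimised structure has an N5-C8 distance of 2.23 Å at the transition state. The forecast of 2.35 Å for N5-C8 turned out 0.12 Å too long, which counts as a hit. The second forming bond comes in with an N2-C7 distance of 2.12 Å. The forecast of 2.15 Å for N2-C7 turned out 0.03 Å too long, which counts as a hit. For scale, I put the finished ring beside them: it has an N5-C8 distance of 1.36 Å at the product end of the path and an N2-C7 distance of 1.36 Å.

Distances alone leave me short of the last question, so I go to the bonds themselves. Bond orders are Wiberg bond orders in the IAO basis and charges are IAO charges, at B3LYP-D3(BJ)/def2-SVP. The saddle point shows a bond order of 0.26 for N5-C8 at the transition state and a bond order of 0.33 for N2-C7. Inside the partners I read a bond order of 1.47 for N5-N9, a bond order of 2.08 for N9-N2 and a bond order of 2.53 for C8-C7.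

I put the forming bonds on a scale from start to finish. N5-C8 has made 20% of its change in bond order. N2-C7 has made 24% of its change in bond order. On average the two forming bonds stand at 22% of their change in bond order. The blind forecast that the transition state would be central does not hold: this is an early transition state.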